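Does anything in the calculation decide which end of `[CH:2]#[N+:9][CH2-:6]` bonds to which carbon of `O=C/[CH:5]=[CH:3]/C(F)(F)F`?

Before any number, the structures have to be read. The first molecule is a chain of three heavy atoms: C2 at one end with its single hydrogen, N9 in the middle with a formal positive charge, and the methylene carbon C6 at the other end with a formal negative charge. In the second molecule, C5 and C3 are joined by a double bond; C5 bears the aldehyde group and C3 bears the trifluoromethyl group. Two bonds form on each path, and the paths part over the pairing.

Path 1 is `[CH:2]#[N+:9][CH2-:6].O=C/[CH:5]=[CH:3]/C(F)(F)F>>O=C[C@@H:5]1[CH:2]=[N:9][CH2:6][C@H:3]1C(F)(F)F`. Here C2-C5 and C6-C3 form, and C5-C3 drops to a single bond. In its product, `O=C[C@@H:5]1[CH:2]=[N:9][CH2:6][C@H:3]1C(F)(F)F`, the carbon with the aldehyde group stands next to C2, which carries a double bond to N9, and the carbon with the trifluoromethyl group stands next to C6.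

Path 2 is `[CH:2]#[N+:9][CH2-:6].O=C/[CH:5]=[CH:3]/C(F)(F)F>>O=C[C@H:5]1[CH2:6][N:9]=[CH:2][C@@H:3]1C(F)(F)F`. Here C2-C3 and C6-C5 form, C3-C5 drops to a single bond, and C2-N9 drops to a double bond, as on path 1. Its product, `O=C[C@H:5]1[CH2:6][N:9]=[CH:2][C@@H:3]1C(F)(F)F`, has the opposite arrangement: the carbon with the trifluoromethyl group stands next to C2, and the carbon with the aldehyde group stands next to C6. Both products hold a five-membered ring with one nitrogen in it, and both paths begin from the same pair of molecules.

A sceptic wants the measures fixed before asking anything further: bond orders are Wiberg bond orders in the IAO basis and charges are IAO charges, at B3LYP-D3(BJ)/def2-SVP. Now the open questions. How far has each new bond come at the saddle point of each path? What barrier does each path have? Where do the two transition states differ?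

Follow path 1 to its saddle point. C2-C5 has covered 15% of the way to its product bond order at the transition state of path 1, and C6-C3 has covered 21% of the way to its product bond order. The same question goes to the second pairing. C2-C3 has covered 9% of the way to its product bond order at the transition state of path 2, and C6-C5 has covered 5% of the way to its product bond order.

What barrier belongs to each path? The level is ωB97M-V/def2-TZVP//B3LYP-D3(BJ)/def2-SVP in the gas phase and the energies are given in electronic energy, unless something else is named; a barrier is counted from the separated molecules. With that settled, the barrier in electronic energy above the separated molecules at ωB97M-V/def2-TZVP//B3LYP-D3(BJ)/def2-SVP in the gas phase on path 2, -3.4 kcal/mol, and that on path 1, -3.0 kcal/mol, are about the same. What does the gap between them come to? In the calculation, the barrier in electronic energy above the separated molecules at ωB97M-V/def2-TZVP//B3LYP-D3(BJ)/def2-SVP in the gas phase of path 1 and that of path 2 lie 0.4 kcal/mol apart, which counts as about the same. Can one path be named, then? Path 2 and path 1 lie too close to name a winner. And what of the two products, measured against the same starting molecules? The reaction energy in electronic energy between the separate, relaxed molecules of the two sides at ωB97M-V/def2-TZVP//B3LYP-D3(BJ)/def2-SVP in the gas phase on path 2, -78.3 kcal/mol, and that on path 1, -78.4 kcal/mol, are about the same.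

What can still be asked of the transition states themselves? Their place on the path comes next: the transition state is early in both paths. Do the two new bonds of path 2 keep pace with each other? At the transition state of path 2, C2-C3 and C6-C5 are about equally far along.

Where does the charge sit? Begin with the two ends of the chain. The charge on C2 at the transition state of path 2, -0.10 e, and that at the transition state of path 1, -0.09 e, are about the same. At the methylene end, the charge on C6 at the transition state of path 2, -0.24 e, is more negative than that at the transition state of path 1, -0.21 e. The carbons of the former double bond remain to be inspected. The optimised structure of path 2 carries a charge of -0.15 e on C3 at the transition state of path 2 and a charge of -0.22 e on C5. Path 1 carries a charge of -0.20 e on C3 at the transition state of path 1 and a charge of -0.18 e on C5.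

One last question for the doubter: how far do the barriers shift with the method behind the geometries? The barrier in electronic energy above the separated molecules at B3LYP-D3(BJ)/def2-SVP in the gas phase on path 2, -7.0 kcal/mol, and that on path 1, -6.5 kcal/mol, are about the same.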